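`[Pd+:1](<-[P:2](c1ccccc1)(c1ccccc1)c1ccccc1)([c:5]1cc(cc2CN[C@@]3([C@@H]4C[C@H]5[C@@H](C4)[C@@H]35)Oc21)C(C)(C)C)<-[OH:6][B-:3](O)(O)[c:4]1sccc1`

The thienyl group sits on boron through C4, the ring carbon next to its sulfur, and the other aryl group sits on palladium through C5. That aryl group is a benzene ring with a tertiary butyl group, fused to a ring holding an oxygen and a nitrogen; the carbon between those two atoms is shared with a saturated carbon cage. This is the step: `[Pd+:1](<-[P:2](c1ccccc1)(c1ccccc1)c1ccccc1)([c:5]1cc(cc2CN[C@@]3([C@@H]4C[C@H]5[C@@H](C4)[C@@H]35)Oc21)C(C)(C)C)<-[OH:6][B-:3](O)(O)[c:4]1sccc1>>[Pd:1](<-[P:2](c1ccccc1)(c1ccccc1)c1ccccc1)([c:4]1sccc1)(<-[OH:6][B:3](O)O)[c:5]1c2O[C@]3(NCc2cc(c1)C(C)(C)C)[C@@H]1[C@H]2[C@@H]1C[C@@H]3C2`. The drawing shows a transmetalation from a bound boronate. The phosphine is triphenylphosphine, bound through P2. The neural network potential OrbMol v2 yielded energies and structures. Besides C4, B3 holds three hydroxyl groups, and O6 of one of them sits on Pd1, tying boron to the metal. At the start C4 is bound to B3 and already reaches the fourth site on Pd1. The thienyl group is the one that moves. Which bonds change? Pd1-C4 forms and C4-B3 breaks. How are the groups arranged on the metal during the transfer? Around Pd1, C4 faces P2 and O6 faces C5 at the saddle. How far along is the transfer at the saddle point? Pd1-C4 comes to 2.12 Å at the saddle point, against 2.31 Å before the step and 2.03 Å after the step. C4-B3 passes from 1.67 Å before the step to 2.00 Å in the transition structure. The potential approximates ωB97M-V in def2-TZVPD. How does the angle at the metal follow the moving carbon? The angle C4-Pd1-O6 moves from 67° before the step to 77° in the transition state and to 92° after the step. What happens to the aryl group on the metal meanwhile? Before the step Pd1-C5 is 1.98 Å, at the saddle point 1.98 Å, after the step 1.97 Å. And the phosphine? Pd1-P2 runs from 2.23 Å through 2.29 Å in the transition state to 2.34 Å. The boron unit stays on the metal through O6 to the end, now with only its three hydroxyl groups on B3. Before the step Pd1-O6 is 2.14 Å, at the transition state 2.16 Å. Barriers start from the first minimum, in gas-phase electronic energy. How much energy does the transfer ask for? The step costs a climb of 6.7 kcal/mol to the saddle point. A single initial conformer underlies the barrier. Where does it end up? The second minimum sits 10.8 kcal/mol below the first, which leaves 17.5 kcal/mol for the reverse step. Just this one step of the cycle was calculated.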